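At the reactant end of the path nothing has moved yet, and the whole step can be read from its drawing: `CC(=O)OC[C@@H:8](C)[c:4]1[n:5][o:3][c:7](=O)[o:2]1>>CC(=O)OC[C@@H:8](C)[N:5]=[C:4]=[O:2].O=[C:7]=[O:3]`. As drawn, from left to right, this step is a loss of carbon dioxide from a dioxazolone to an isocyanate (the Lossen type).

The starting material `CC(=O)OC[C@@H:8](C)[c:4]1[n:5][o:3][c:7](=O)[o:2]1` has two parts. One is a five-membered ring, the dioxazolone, made of two carbons, one nitrogen and two oxygens. Going round it, the atoms run C4, N5, O3, C7, O2 and back to C4. C7 is the carbonyl carbon of the ring: it is bonded to O3 and to O2, and it carries an unlabelled oxygen outside the ring. C4 is bonded to O2 and to N5, and it is the ring atom that holds the side chain.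

The other part is that side chain. C8 is joined to C4 and bears a hydrogen, a methyl group and a methylene group, and the methylene carries the oxygen of an acetate ester. C8 is a stereocentre as drawn, and the ester oxygen stands two bonds away from it. No bond of the ester group changes in this step.

Now the changes at the reacting atoms. C8-C4 breaks and C8-N5 forms, so the side-chain carbon passes from a ring carbon to the neighbouring ring nitrogen. N5-O3 breaks and C7-O2 breaks, and these are the two ring bonds that part the ring into two fragments. That makes one bond formed and three broken, all in the same step. C4-O2 rises to a double bond, and O3-C7 rises to a double bond.

One fragment holds N5, C4 and O2 in a row, with C8 on N5: this is the isocyanate `CC(=O)OC[C@@H:8](C)[N:5]=[C:4]=[O:2]`. In it, C8 still bears its hydrogen, its methyl group and its methylene with the ester, and the drawing gives it the same stereo mark, with N5 standing in the place of C4. The other fragment holds C7, O3 and the unlabelled oxygen, and it leaves as carbon dioxide, `O=C=O`.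

Energies are electronic, at B3LYP-D3(BJ)/def2-SVP in the gas phase, counted from the minimum at the reactant end of the path; how far a bond has come means the share made of its change in Wiberg bond order between the path's two ends. The barrier comes to 37.6 kcal/mol, the reaction energy to -47.3 kcal/mol. The saddle point has C8-N5 at 2.22 Å (bond order 0.14), C8-C4 at 1.58 Å (bond order 0.80), N5-O3 at 1.93 Å (bond order 0.35) and C7-O2 at 2.19 Å (bond order 0.17). 45%: so far, on the mean, the four forming and breaking bonds have come at the saddle point; over 239 steps of the class, computed alike, the median is 45%, and the middle eight tenths run from 44% to 46%: this step lies at that median. Of these steps the half with a reaction energy of -46.1 kcal/mol or under has its saddle points at a median of 45%, the other half at 45%: within a point of each other: in this class the two halves do not part; this step is of the more downhill half. Beside two other classes computed alike, from the most downhill on, each with its median reaction energy and the median of how far the bonds have come at its saddle points: this step's own class, 239 steps: -46.1 kcal/mol, 45%; 59 steps of the kind a 1,3-shift of boron from carbon to oxygen in an alpha-boryl ketone: -13.4 kcal/mol, 52%; 307 steps of the kind a loss of carbon monoxide from a furan-2,3-dione to an alpha-oxoketene: +19.0 kcal/mol, 68%. In this step's class the bonds have come within one point of the class's median in eight of ten or more of the steps: so much to allow for on a next step of the class.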